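Every atom keeps its bonded partners on both sides of this step, and the start and end are drawn alike; that is where my answer to your question begins: which of these two amides pays the taller toll for turning? Take case A, `c1cc(ccc1F)-n1c(=O)n(C)c([C:5](=[O:4])[NH:1][c:3]2cccc(C(=O)N(C)C)c2O)[n:2]1`, and case B, `n1[c:7]([NH:11][C:12](=[O:13])[CH2:10]N(c2c(cccc2)Cl)S(=O)(=O)C)[cH:9]cc(c1)F`.

The step, each time, is a turn about the bond from carbon to nitrogen of an N-aryl amide. In both drawings a carbonyl carbon is bonded to a nitrogen that carries one hydrogen and one aromatic ring. OrbMol v2 (a neural network potential) produced both geometries and energies. The drawings part ways at the carbonyl carbon. C5 carries a carbon of a five-membered ring holding three nitrogens, and N2 of that ring is bonded to that ring carbon. C12 carries C10, an open-chain methylene carbon that bears a sulfonamide nitrogen. They part on the nitrogen side too: C3 belongs to a benzene ring with a hydroxy group beside it, while C7 belongs to a fluoropyridine ring and is bonded to the ring nitrogen.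

Begin with case A and ask who sits beside the carbonyl oxygen at each end. In the form it leaves C3 of case A stands on the side of O4, and in the form it reaches H1 does. C5-N1 of case A reads 1.43 Å in the transition state, against 1.35 Å in the form it leaves and 1.36 Å in the form it reaches. A turn about C3-N1 of case A comes with the motion. Now follow the hydrogen on N1 as it travels relative to the ring nitrogen N2. In the form it leaves H1···N2 of case A is 2.3 Å, at the transition state 3.4 Å, in the form it reaches 3.8 Å.

Now we can put energies on that path. Energies are gas-phase electronic energy, measured from the first minimum. The path of case A gives a barrier of 20.2 kcal/mol for case A. One starting conformer of each molecule was followed. The end of case A lies 6.4 kcal/mol above the start. OrbMol v2 aims to copy ωB97M-V/def2-TZVPD.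

Read case B the same way, beginning with its two ends. The side of O13 of case B is held by C7 in the form it leaves and by H11 in the form it reaches. The torsion O13-C12-N11-H11 of case B reads 67° in the transition structure, against about 180° in the form it leaves and about 10° in the form it reaches, and in the form it leaves the torsion angle O13-C12-N11-C7 of case B is about 0°, at the transition state -62°, in the form it reaches about -170°. At the saddle point both groups on N11 of case B lean toward O13, one on each face of the carbonyl plane. In the form it leaves C12-N11 of case B is 1.36 Å, at the transition state 1.44 Å, in the form it reaches 1.37 Å. What does N11 itself do along the way? The total of the bond angles around N11 of case B moves from 360° through about 340° at the saddle point to 360°. Then check the other two bonds of the carbonyl carbon. C12-C10 of case B reads 1.51 Å in the transition state, against 1.53 Å in the form it leaves and 1.53 Å in the form it reaches. In the form it leaves C12-O13 of case B is 1.21 Å, at the transition state 1.20 Å, in the form it reaches 1.21 Å. The group joined through N11-C7 of case B turns as well, and the twist about N11-C7 (zero when flat) of case B goes from about 5° in the form it leaves to about 30° at the saddle point and to about 45° in the form it reaches.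

The path of case B gives a climb of 13.7 kcal/mol to the saddle point for case B. Counted from the start, the final form of case B is 3.9 kcal/mol higher. That leaves a return barrier of case B of 9.8 kcal/mol.

Now set the two climbs side by side. The barrier of case A is 6.5 kcal/mol higher than that of case B. Look again at the outer groups: the chlorophenyl sulfonamide in case B, and the fluorophenyl ring and dimethylamide in case A. The molecules differ in more than the groups beside the axis. Read both figures with one limit in view. One transition state was located in each molecule, and more may exist.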